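`C=[C:2](/[CH:1]=[C:3](/N)[N:8]=[CH2:5])[CH2:6]C`

Groups at the reacting atoms, as drawn: C2 carries an ethyl group, attached through C6, and a terminal methylene by a double bond, while N8 carries a methylene end, C5, by a double bond, and its neighbour C3 bears an amino group: `C=[C:2](/[CH:1]=[C:3](/N)[N:8]=[CH2:5])[CH2:6]C>>C=[C-:2]/[CH:1]=[C:3](/N)[N+:8](=[CH2:5])[CH2:6]C`. In this step, as in every member of its class, a carbon-nitrogen bond forms and a carbon-carbon bond breaks; the members are steps that start from one molecule, all from two public data sets and recomputed here. Membership goes by the changing bonds and by which of them share an atom, not by what else the molecule bears; the largest member has 10 non-hydrogen atoms.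

The reactant is an open chain with no formal charge on any atom. Walking along it from the branched end, C2 is joined by a single bond to C1, a carbon with one hydrogen, and a double bond joins C1 to C3. C3 holds the amino group and N8, each by a single bond. N8 has two neighbours, C3 and C5. C6 is a methylene carbon with one methyl group on it. C2 and N8 stand three bonds apart along the chain, through C1 and C3. The bond that breaks is C6-C2 and the new bond is C6-N8, which places the ethyl group on nitrogen. In the product, N8 has three carbon neighbours, C3, C5 and C6, and a formal plus charge. C2 has two neighbours, C1 and the terminal methylene carbon, and a formal minus charge.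

Electronic energies in the gas phase, barriers from the minimum at the reactant end of the path; both levels on geometries from B3LYP-D3(BJ)/def2-SVP. This step's barrier reads 88.6 kcal/mol at B3LYP/def2-SVP and 87.3 kcal/mol at B3LYP-D3(BJ)/def2-SVP, a move by -1.3 kcal/mol. Over 297 steps of the class, computed alike, that change has a median of -0.3 kcal/mol; its middle eight tenths run from -1.0 kcal/mol to +0.4 kcal/mol: this step lies under the lower end of that span. In the median the class hardly moves, by -0.3 kcal/mol: what matters is the allowance; the barrier at B3LYP-D3(BJ)/def2-SVP of a next step computed alike is estimated by its barrier at B3LYP/def2-SVP with the class's median added, give or take 0.7 kcal/mol: of the steps counted, eight of ten or more bear that out. With nothing added this step's barriers at B3LYP/def2-SVP and at B3LYP-D3(BJ)/def2-SVP lie 1.3 kcal/mol apart; the sum with the median, 88.3 kcal/mol, is 1.0 kcal/mol off, outside the allowance. This step is one of the 297 steps counted.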